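The drawn structures set the substrate and the furan against one oxygen-bridged product: `O=C(Cc1sccc1)Nc1ccc(cc1)CCS(=O)(=O)/[CH:1]=[CH:4]/c1ccc(c(O)c1)O.o1[cH:5][cH:3][cH:7][cH:6]1>>s1cccc1CC(Nc1ccc(cc1)CCS([C@H:1]1[C@H:5]2O[C@@H:6]([C@@H:4]1c1ccc(O)c(c1)O)[CH:7]=[CH:3]2)(=O)=O)=O`. In the substrate C1 bears the sulfonyl group, C4 bears the dihydroxyphenyl ring, and C1-C4 is the double bond between them. In the furan C5 and C6 flank the ring oxygen, with C3 bonded to C5, C7 bonded to C6, and C3 bonded to C7. In the product C4-C6 and C1-C5 are new bonds, C1-C4, C6-C7 and C3-C5 have dropped to single bonds, and C7-C3 has risen to a double bond. The reaction is a Diels-Alder reaction.

The forecaster was shown the drawings, the bonds that change, the method and the questions, and no number. The forecaster reasoned that the furan would be a poor diene because the reaction gives up the stabilisation of its ring. It expected the sulfonyl group on C1 to lower the acceptor orbital of the alkene. It thought that the aryl group on C4 would donate into the alkene and would offset part of that help. The forecaster expected the conjugation of that aryl group with the alkene to be lost on reaction. The forecaster judged the balance of these effects and guessed one value for the barrier. The transition state should be asynchronous. The forecaster reasoned that charge would flow from the furan to the alkene. It reasoned that the sulfone should best stabilise negative charge on C1. The forecaster concluded that C4 should be the electrophilic end and that C4-C6 should be the shorter forming bond. It expected C1-C5 to be the longer bond, also because the sulfonyl group should hinder approach at C1. The forecaster thought that the aryl group on C4 would oppose this unevenness somewhat.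

The calculation comes next. Numbers mean gas-phase electronic energy, counted from the isolated molecules. A neural network potential named OrbMol v2 yielded both geometries and energies. The potential aims to copy ωB97M-V with def2-TZVPD. Energies and geometries both include a correction from a small network taught on like steps at the potential's target DFT level. For this step the computation yields an activation barrier of 15.9 kcal/mol. The blind guess of 22.0 kcal/mol for the barrier came out 6.1 kcal/mol too high. The two sides of the step differ by a reaction energy of -14.2 kcal/mol, between the separated, relaxed molecules of the two sides. The computed product has C4-C6 at 1.57 Å in the path's last minimum and C1-C5 at 1.57 Å in the path's last minimum. The barrier belongs to a single starting conformer.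

The saddle point remains to be read. GFN2-xTB yielded both the charges and the Wiberg bond orders. The transition state carries a bond order of 0.35 for C4-C6 at the saddle and a bond order of 0.36 for C1-C5. Between the alkene carbons lies a bond order of 1.44 for C1-C4. Inside the furan ring come a bond order of 1.31 for C6-C7, a bond order of 1.55 for C7-C3 and a bond order of 1.30 for C3-C5. The distances complete the picture, and the optimised structure shows C4-C6 at 2.12 Å at the saddle point. The forecast of 2.08 Å for C4-C6 lay 0.04 Å too short. The partner distance in that structure is C1-C5 at 2.13 Å at the saddle. The forecast of 2.33 Å for C1-C5 turned out 0.20 Å too long. The sulfonyl group on the alkene lies away from the diene (exo), and the other approach is not told here.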